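A: In `CCCCCCCC(=O)[C@H](C)/[CH:7]=[N:5]/c1ccc(F)cc1.O=[C:10]([C@@H]1CCC[N:2]1[C:9]1=[CH:6]CCCC1)[OH:8]>>CCCCCCCC(=O)[C@H](C)[C@H:7]([NH:5]c1ccc(F)cc1)[C@H:6]1CCCC/[C:9]1=[N+:2]1\CCC[C@H]1[C:10](=O)[O-:8]` three bonds are made or broken: C7-C6 forms, N5-H8 forms, H8-O8 breaks.

B: What else differs between the two sides as drawn?

A: C7-N5 falls to a single bond, C9-C6 becomes single, and N2-C9 becomes a double bond. Both reactants are neutral; the product carries a formal plus charge on N2 and a formal minus charge on O8. The change drawn is an addition of a proline enamine to an imine.

B: How large is the barrier, then, and which barrier do you mean?

A: Let me fix the setting: gas-phase electronic energy, with barriers counted from the separate molecules, where nothing else is named. The energies and geometries were taken from the neural network potential OrbMol v2. For the saddle point the calculation yields a 4.4 kcal/mol barrier, in electronic energy, above the isolated molecules. The path was traced from one initial conformer.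

B: That is bare electronic energy. What is the next kind on offer?

A: Free energy, with low modes after Grimme. In that treatment each vibration's entropy lies between that of a harmonic oscillator and that of a free rotor, the softer vibrations standing closer to the rotor, while zero-point energy and enthalpy stay harmonic.

B: Where does the barrier stand in that kind?

A: The saddle point carries a 22.2 kcal/mol barrier, in free energy (Grimme's treatment of low modes, 1 atm and 298 K), above the separated molecules. Free energy in place of electronic energy lifts the barrier measured from the separated molecules by 17.8 kcal/mol.

B: Every figure so far has the two molecules apart. What if the count begins with the two partners held together?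

A: The barrier in that case is a 16.6 kcal/mol barrier, in electronic energy, above the partners' complex. The electronic barrier is 12.2 kcal/mol higher from the complex of the two partners than from the isolated molecules.

B: And in free energy?

A: The computation shows a 19.4 kcal/mol barrier, in free energy, above the two partners' complex.

B: Where does the step lead?

A: The step has a reaction energy of -4.7 kcal/mol, in electronic energy, from start to end of the path (a count that starts at the reactant complex). The potential was built to copy ωB97M-V with def2-TZVPD. The energy of the saddle point was lowered by three tenths of a kcal/mol, a correction fitted to DFT on similar steps.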